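We begin at the reactant end of the path, before any bond has started to change, with the reaction as drawn: `C[N+:8]([CH-:6][C:9](C1OCCO1)=[CH2:3])=[CH2:4]>>C[N:8]1[CH:6]=[C:9](C2OCCO2)[CH2:3][CH2:4]1`. The step drawn here, read from left to right, is a 1,5-electrocyclisation of a C-vinyl azomethine ylide.

The reactant, `C[N+:8]([CH-:6][C:9](C1OCCO1)=[CH2:3])=[CH2:4]`, is an open chain of five atoms, read from one end as C4, N8, C6, C9 and C3, and both ends of that chain are methylene carbons. C4 is doubly bonded to N8. N8 carries the formal positive charge, and it also bears a methyl group, the one substituent at the nitrogen beyond the chain itself. N8 is singly bonded to C6, a carbon with one hydrogen that carries the formal negative charge. C6 is singly bonded to C9, and C9 is doubly bonded to the methylene carbon C3. C9 has no hydrogen. Its third substituent is a saturated five-membered ring containing two oxygen atoms, attached through the ring carbon that stands between those two oxygens. C3 and C4 bear hydrogen alone, two atoms each, and C6 bears its single hydrogen on both sides of the reaction.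

The product, `C[N:8]1[CH:6]=[C:9](C2OCCO2)[CH2:3][CH2:4]1`, is a neutral molecule built on a five-membered ring with one nitrogen atom. That ring runs through N8, C6, C9, C3 and C4. The methyl group is still on N8, and the oxygen-containing ring is still on C9, so the two substituents stand where they stood in the open chain. C3 and C4 are now neighbouring methylene groups within the ring, and both formal charges are gone.

Four bonds account for the difference between the two drawings. C4-C3 forms, and this new bond joins the two ends of the chain, so a ring closes. C6-C9 rises to a double bond. N8-C4 drops to a single bond. C9-C3 drops to a single bond. The bonds of the methyl group and of the oxygen-containing ring stand outside this set. The two drawings give the ends of the path and the bonds that differ between them. Where between those ends does the saddle point of this step lie, and where does it stand among the steps of its class?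

How far a bond has come means the share that it has made of its change in Wiberg bond order between the path's two ends; energies are electronic, at B3LYP-D3(BJ)/def2-SVP, in the gas phase, counted from the minimum at the reactant end of the path. 10.4 kcal/mol up to the saddle point, -39.0 kcal/mol from end to end of the path. The saddle point in numbers: C4-C3 2.49 Å (bond order 0.44). At the saddle point the forming bond has come 32% of its way; its class, 95 steps computed alike, has a median of 31%, with eight of ten from 30% to 33%: this step lies at the upper edge of that span, within a point of its end. Halved at the median of their reaction energies, -40.9 kcal/mol, these steps show a median of 31% at the saddle points of the more downhill half and of 32% in the other half: within a point of each other: in this class the two halves do not part; this step is of the less downhill half. Three classes, computed alike and ordered by their median reaction energies, each with that median and, behind it, the median of how far the bonds have come at its saddle points: this step's own class, 95 steps: -40.9 kcal/mol, 31%; 1,479 steps of the kind a 1,3-dipolar cycloaddition of a nitrile oxide to an alkene: -34.6 kcal/mol, 26%; 256 steps of the kind a loss of dinitrogen from a 2,5-disubstituted tetrazole to a nitrile imine: +19.1 kcal/mol, 68%. In this step's class the bonds have come within 2 points of the class's median in eight of ten or more of the steps: so much to allow for on a next step of the class. At the more reliable ωB97M-V/def2-TZVP the median reaction energy for the 1,3-dipolar cycloaddition of a nitrile oxide to an alkene would be about -45 kcal/mol in place of -34.6 kcal/mol.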